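In `C[C@@H]1C(=O)[NH:4][C@@H:1]1[CH3:2]>>C[C@@H]1C(=O)[NH+:4]=[C-:1]1.[CH4:2]` the bond C2-H1 forms. In the same step C1-H1 breaks and C2-C1 breaks. The bonds that change in this step: a carbon-hydrogen bond forms, a carbon-carbon bond breaks, a carbon-hydrogen bond breaks and a carbon-nitrogen single bond becomes a double bond; the members of its class, steps that start from one molecule, drawn from two public data sets and recomputed here, share this pattern. In the steps of one class the same bonds change and the same ones share an atom; the members have at most 10 non-hydrogen atoms.

The reactant `C[C@@H]1C(=O)[NH:4][C@@H:1]1[CH3:2]` is a four-membered lactam. Its ring holds four atoms: N4, C1, a carbon that carries an unlabelled methyl group, and the carbonyl carbon, which is bonded to N4 as in an amide. C1 is a saturated carbon with four neighbours: N4, the ring carbon with the unlabelled methyl group, the methyl carbon C2 and the hydrogen H1. As drawn, C1 is a stereocentre, as is the ring carbon next to it. N4 carries one hydrogen of its own and is joined to C1 by a single bond. C2 and H1 both stand on C1 in the reactant, and they are bonded to each other in `[CH4:2]`, which is methane: C2 with its three hydrogens and the former H1. At the saddle point C1, C2 and H1 form a three-membered ring, with N4 outside it. The new feature of the other product, `C[C@H]1[C-:1]=[NH+:4]C1=O`, is the C1-N4 double bond. C1 now has two neighbours and bears a formal negative charge, and it is a stereocentre no longer. N4 now bears a formal positive charge, and the two charges leave this product neutral overall.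

The two barriers told here count from the minimum at the reactant end of the path; in this class one molecule passes through the saddle point; all at B3LYP-D3(BJ)/def2-SVP, geometries and harmonic frequencies too, as an ideal gas at 298.15 K and 1 atm. Zero-point energy, thermal enthalpy and entropy all change on the way up; the first two changes, and minus the temperature times the third, make the electronic barrier a free energy of activation. In free energy the barrier of this step reads 82.0 kcal/mol, in electronic energy 87.4 kcal/mol: they differ by the correction, -5.4 kcal/mol. -0.8 kcal/mol is the entropy term by itself: translation and nearly all rotation of the single molecule carry through to the saddle point unchanged. 89 of this class's steps give a median correction of -5.5 kcal/mol; their middle four fifths span -6.4 kcal/mol to -4.3 kcal/mol; the step told here lies inside that range. The rule to carry over: electronic barrier less 5.5 kcal/mol gives the barrier in free energy, within 1.2 kcal/mol for at least four in five counted steps. Here: 87.4 kcal/mol less 5.5 kcal/mol leaves 81.9 kcal/mol, against 82.0 kcal/mol computed: 0.1 kcal/mol apart, inside the margin.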